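`C[C:4]#[N+:9][O-:6].CC(=O)/[CH:7]=[CH:1]/Cl>>CC(=O)[C@@H:7]1[C:4](C)=[N:9][O:6][C@H:1]1Cl`

`C[C:4]#[N+:9][O-:6].CC(=O)/[CH:7]=[CH:1]/C(F)(F)F>>CC(=O)[C@@H:7]1[C:4](C)=[N:9][O:6][C@H:1]1C(F)(F)F`

Each of the two reactions drawn here, read from left to right, is a 1,3-dipolar cycloaddition of a nitrile oxide to an alkene.

One change separates the two structures: the group on C1, a chlorine atom in the chloro member and a trifluoromethyl group in the trifluoromethyl member. Everything else is common to both. One molecule is the nitrile oxide: a methyl group on C4, C4 triple-bonded to N9, and N9 bonded to O6, with a formal plus charge on N9 and a formal minus charge on O6. The other molecule is an alkene with the double bond C7-C1. C7 carries a hydrogen and an acetyl group; C1 carries a hydrogen and the changed group, and the drawing puts the acetyl group and the changed group trans across the double bond. In both members two bonds form, C4-C7 and O6-C1, and no bond breaks as drawn. C4-N9 ends as a double bond, and C7-C1 drops to a single bond. The changed group sits directly on C1, an atom that takes on a new bond, the one to O6. Each product is a five-membered ring of C4, N9, O6, C1 and C7, drawn with no formal charges. The methyl group stays on C4, the acetyl group on C7, and the chlorine atom or the trifluoromethyl group on C1, and C7 and C1 are drawn as stereocentres.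

The level B3LYP-D3(BJ)/def2-SVP and the gas phase apply to every barrier here; no structure is optimised anew for the other kind of energy: geometries and harmonic frequencies are those of B3LYP-D3(BJ)/def2-SVP; either member's barrier starts from the separated molecules; gaps of 1.0 kcal/mol or less are left uncalled; 298.15 K and 1 atm, ideal gas, are the conditions of the free energies; the free energy, unlike the electronic energy, counts that two separate molecules give up free motion to reach one saddle point.

In electronic energy the calculation gives 6.6 kcal/mol for the chloro member and 3.8 kcal/mol for the trifluoromethyl member, a gap of 2.8 kcal/mol with the trifluoromethyl member as the lower.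

The chloro member's barrier stands at 20.1 kcal/mol and the trifluoromethyl member's at 17.6 kcal/mol in free energy: the two lie 2.5 kcal/mol apart, and the trifluoromethyl member has the lower barrier.

The change from electronic energy to free energy moves the chloro member's barrier by +13.5 kcal/mol and the trifluoromethyl member's by +13.8 kcal/mol; with its sign, as the trifluoromethyl member's barrier less the chloro member's, the gap reads -2.8 kcal/mol and then -2.5 kcal/mol: a move of 0.3 kcal/mol.

Over 781 counted pairs, made of 884 reactions of this class, a single barrier moves by a median of 13.0 kcal/mol, the gap of a pair by a median of 0.4 kcal/mol, signs left aside; eight of ten gaps stay within 0.8 kcal/mol; where the gap is called in electronic energy, in 445 pairs, the order holds in free energy in 367, turns in none and is too close to call in 78; this pair is one of those counted.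

As for a further pair of this class, take the gap in electronic energy as the estimate of the gap in free energy, usually to within 0.8 kcal/mol; against a gap's 0.4 kcal/mol, a barrier's own median move is 13.0 kcal/mol: twice as much or more; the 0.8 kcal/mol comes from the spread of the gaps' moves and says nothing of the error of the harmonic treatment.

Here the gap moves by 0.3 kcal/mol, which is within the allowance of 0.8 kcal/mol; and the order stands: the lower barrier is the trifluoromethyl member's in electronic energy and in free energy.

How often such an estimate holds was counted on some computed cases of the class; for further cases it may hold less often.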